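`Brc1ccc([C:6](=[O:4])[N-:2][N+:1]#[C:8]c2ccccc2)cc1`

Study notes, one step. Reactant end of the path: the open chain as drawn, with C8 and O4 unbonded, and the whole change in one line: `Brc1ccc([C:6](=[O:4])[N-:2][N+:1]#[C:8]c2ccccc2)cc1>>Brc1ccc(-[c:6]2[o:4][c:8](-c3ccccc3)[n:1][n:2]2)cc1`.

As drawn, from left to right, this step is a ring closure of an N-acyl nitrile imine to a 1,3,4-oxadiazole.

Reading the left side atom by atom. C6 carries the bromophenyl ring and a double bond to O4, and it is joined by a single bond to N2. N2 holds the negative formal charge and is bonded to N1. N1 holds the positive formal charge and is joined by a triple bond to C8, which carries the plain phenyl ring. So the chain runs O4, C6, N2, N1, C8, and joining its two ends closes a ring of five atoms: one oxygen, two nitrogens and two carbons.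

On the right that ring stands drawn, with O4 bonded to both C6 and C8, N1 still bonded to N2, and both formal charges gone. The two aryl rings stay on the same carbons. As drawn, one new bond forms, C8-O4. The others are bonds already present. C6-O4 drops to a single bond. N2-C6 rises to a double bond. C8-N1 is drawn triple on the left and double on the right.

The bond to follow is the new one, C8-O4. For that, by bond order is meant the Wiberg bond order in the IAO basis.

Now the energies: energies are given in electronic energy at B3LYP-D3(BJ)/def2-SVP in the gas phase, unless something else is named, and a barrier is counted from the minimum at the reactant end of the path.

Look at the pair C8 and O4 here: at 25% of the stretch of the path in which the bonds change the electronic energy at B3LYP-D3(BJ)/def2-SVP in the gas phase is 6.5 kcal/mol above the minimum at the reactant end of the path, with C8-O4 at 2.35 Å (bond order 0.19).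

Where does the transition state lie? The transition state comes at 30% of the stretch of the path in which the bonds change.

How far have the bond changes come at that saddle point? Judged by how far the bond changes have come, the transition state is early.

How high is the barrier? The step has a barrier of 6.6 kcal/mol in electronic energy above the minimum at the reactant end of the path at B3LYP-D3(BJ)/def2-SVP in the gas phase.

Right beside it stands a barrier of 5.3 kcal/mol in electronic energy above the minimum at the reactant end of the path at ωB97M-V/def2-TZVP//B3LYP-D3(BJ)/def2-SVP in the gas phase.

Along the path the bonds change in one stage.

At what point has the new bond covered half of its change? C8-O4 reaches half of its change at 63% of the stretch of the path in which the bonds change.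

Now C8-O4 again: at 98% of the stretch of the path in which the bonds change the electronic energy at B3LYP-D3(BJ)/def2-SVP in the gas phase is 20.2 kcal/mol below the minimum at the reactant end of the path, with C8-O4 at 1.46 Å (bond order 1.00).

The point at 98% of that stretch is not the path's end: its energy stands 11.3 kcal/mol above the minimum at the product end of the path.

The step has a reaction energy in electronic energy between the minima at the two ends of the path at B3LYP-D3(BJ)/def2-SVP in the gas phase that comes to -31.5 kcal/mol. B3LYP-D3(BJ)/def2-SVP puts this step's reaction energy too high: on the same geometries ωB97M-V/def2-TZVP gives -40.0 kcal/mol.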